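`Cc1cc(F)ccc1[C@H]1CNCC[N:8]1[C:3](=O)[N:5]1[C@H:2]([c:7]2cc(C(F)(F)F)cc(C(F)(F)F)c2)[CH2:1][CH2:6][CH2:9][CH2:4]1`

You asked how this molecule moves, and the answer starts with its rings: a piperazine and a piperidine are joined through one carbonyl carbon, C3, which is bonded to N8 of the first and N5 of the second, and each of them carries a benzene ring on a carbon beside that nitrogen. Here it is: `Cc1cc(F)ccc1[C@H]1CNCC[N:8]1[C:3](=O)[N:5]1[C@H:2]([c:7]2cc(C(F)(F)F)cc(C(F)(F)F)c2)[CH2:1][CH2:6][CH2:9][CH2:4]1`. What happens here is a piperidine ring leaving its chair. The atoms that travel run round that ring as C4-C9-C6-C1-C2-N5, with C2 holding C7 of a benzene ring that bears a pair of trifluoromethyl groups, and N5 holding the carbonyl. The energies and coordinates rest on a neural network potential, OrbMol v2. Across C3, the carbon beside N8 holds the other benzene ring, with its fluorine and methyl group. The drawing leaves several things open. Which chair does the ring start from? The chair is the one in which C7 on C2 is axial. Is that chair the lower of the pair? Whether this chair is the lower of the two was not computed. Where does the ring end up? A chair lies at the start and a twist-boat at the end. What happens at N5 along the way? The total of the bond angles around N5 is about 350° in the chair, 357° at the top of the barrier and about 350° in the twist-boat. Does the carbonyl turn on its bond to N5? At the top of the barrier the tilt about C3-N5, counted from flat, comes to about 5°. How deep is the pucker? The ring's puckering amplitude reads 0.54 Å at the top of the barrier, against 0.56 Å in the chair and 0.74 Å in the twist-boat. The source itself has a pedigree. The potential mimics ωB97M-V in def2-TZVPD. How high is the barrier? Barriers count from the starting minimum, in gas-phase electronic energy, save where noted. The ring crosses a barrier of 9.2 kcal/mol in electronic energy, with a barrier of 9.1 kcal/mol in free energy at 298 K, low modes treated after Grimme beside it. The path was traced from a single starting conformer. And where does the far minimum sit? The second minimum sits 4.0 kcal/mol above the first in electronic energy. In free energy at 298 K, end minus start is 3.8 kcal/mol. The twist-boat faces 5.2 kcal/mol in electronic energy for the reverse step. Other ways out of this chair, and the other chair, were not computed.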